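A: In `C[SiH2:6][CH2:7]/[CH:4]=[CH:2]/C1CCC1>>C[SiH2:6][C@@H:2](C1CCC1)[CH:4]=[CH2:7]` the bond to make is Si6-C2 and the bond to break is Si6-C7. As drawn, from left to right, this step is a 1,3-silyl shift of an allylsilane.

B: Take me through the drawing, atom by atom.

A: On the left, Si6 carries a methyl group and two hydrogens and is joined to the methylene carbon C7. C7 is joined to C4, C4 is double-bonded to C2, and C2 carries the cyclobutyl group.

B: Now the right-hand side.

A: Si6 keeps its methyl group and its two hydrogens and sits on C2. C2 keeps the cyclobutyl group and is now a stereocentre. C4 and C7 make up a terminal vinyl group. Si6 has four neighbours on each side: its methyl carbon, two hydrogens and one carbon of the chain.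

B: So the carbon chain is rewritten as well.

A: It is. C7-C4 rises to a double bond and C4-C2 drops to a single bond. The three carbons C7, C4 and C2 stay joined in one chain, with Si6 on one end of it on the left and on the other end on the right. On the left C7 has two hydrogens and C4 and C2 one each, and the right-hand side has the same count. No bond of the methyl group or of the cyclobutyl group changes as drawn.

B: Name the terms of the numbers, then walk the path.

A: What follows is electronic energy at B3LYP-D3(BJ)/def2-SVP in the gas phase, with each barrier counted from the minimum at the reactant end of the path, wherever nothing else is named. Bond orders are Wiberg bond orders in the IAO basis.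

B: Show me the two bonds at Si6, Si6-C2 and Si6-C7, on the reactant side of the stretch.

A: 2% of the way along the stretch of the path in which the bonds change, the electronic energy at B3LYP-D3(BJ)/def2-SVP in the gas phase lies 25.8 kcal/mol above the minimum at the reactant end of the path; Si6-C2 measures 2.80 Å (bond order 0.04), Si6-C7 measures 1.94 Å (0.80).

B: Where does the transition state lie?

A: The transition state comes at 50% of the stretch of the path in which the bonds change. At the transition state the two forming and breaking bonds stand, on average, at 51% of their change in bond order; under 40% counts as early and over 60% as late, so it is central; the per cent of the stretch measures something else, the place on the way. The path runs in one stage.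

B: How high is the barrier at that point?

A: The climb comes out as a 52.2 kcal/mol barrier at B3LYP-D3(BJ)/def2-SVP in the gas phase, in electronic energy, above the minimum at the reactant end of the path. Beside it stands a 50.2 kcal/mol barrier at ωB97M-V/def2-TZVP//B3LYP-D3(BJ)/def2-SVP in the gas phase, in electronic energy, above the minimum at the reactant end of the path.

B: Back to Si6-C2 and Si6-C7, now on the product side of the transition state.

A: 75% of the way along the stretch of the path in which the bonds change, the electronic energy at B3LYP-D3(BJ)/def2-SVP in the gas phase lies 41.9 kcal/mol above the minimum at the reactant end of the path; Si6-C2 measures 2.11 Å (bond order 0.61), Si6-C7 measures 2.59 Å (0.08). From the point at 75% of that stretch the energy has 38.8 kcal/mol yet to fall to the minimum at the product end of the path. For the step as drawn, the calculation gives a reaction energy of 3.1 kcal/mol at B3LYP-D3(BJ)/def2-SVP in the gas phase, in electronic energy, between the minima at the two ends of the path.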